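Start with the groups, and accept only what the drawing shows: `[CH2:4]=[N+:1]=[N-:6].CCO[C:3]1=[CH:8]CCCC1>>CCO[C@:3]12CCCC[C@H:8]1[N:6]=[N:1][CH2:4]2`. On one side stands a three-atom chain: C4 is a methylene end, joined to N1, and N1 is joined to the terminal N6. N1 carries the formal positive charge and N6 the formal negative one. On the other side stands a six-membered ring with one double bond, C3-C8. C3 bears the ethoxy group through its oxygen and has a ring methylene as its other neighbour. C8 bears one hydrogen and a ring methylene. The two ends of the chain are C4 and N6; the two ends of the double bond are C3 and C8, and only C3 carries the oxygen.

The step drawn here, read from left to right, is a 1,3-dipolar cycloaddition of a diazo compound to an alkene.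

The drawing pairs the ends: C4 goes to C3 and N6 goes to C8. Two bonds form, C4-C3 and N6-C8. C3-C8 drops to a single bond, and C4-N1 drops to a single bond as well. The product holds a new five-membered ring, fused to the six-membered one, with a nitrogen-nitrogen double bond in it. C3 carries no hydrogen on either side of the arrow, and C8 carries one on both. Every atom on the left reappears on the right, and no bond is drawn as breaking outright.

The drawing stops there; the rest needs a calculation. For every height that comes, unless the sentence names something else, read every energy as electronic energy at B3LYP-D3(BJ)/def2-SVP in the gas phase and every barrier as measured from the complex of the two partners. For the bonds, the bond orders are of Wiberg's kind, in the IAO basis and the charges are IAO charges.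

The atoms to watch are C4 and C3, and N6 and C8. How far apart do C4 and C3 stand, and N6 and C8? Once 2% of the stretch of the path in which the bonds change lies behind, the electronic energy at B3LYP-D3(BJ)/def2-SVP in the gas phase has come to 15.4 kcal/mol above the complex of the two partners; C4-C3 measures 2.57 Å (bond order 0.06), N6-C8 measures 2.58 Å (0.05).

How high is the barrier between the two ends of the path? The calculation finds a 27.3 kcal/mol barrier at B3LYP-D3(BJ)/def2-SVP in the gas phase, in electronic energy, above the complex of the two partners. A check on the same figure gives a 29.1 kcal/mol barrier at ωB97M-V/def2-TZVP//B3LYP-D3(BJ)/def2-SVP in the gas phase, in electronic energy, above the complex of the two partners.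

Where on the stretch does the transition state lie? The transition state is reached at 36% of the stretch of the path in which the bonds change. Early or late, then? Early or late is judged here by the bond orders: on average the two forming bonds have come 36% of their way at the transition state (early under 40%, late over 60%), which makes it early; the place on the way, in per cent of the stretch, is a second measure. The path runs in one stage.

The atoms to check again are C4, C3, N6 and C8. What do C4-C3 and N6-C8 measure where the stretch closes? Once 100% of the stretch of the path in which the bonds change lies behind, the electronic energy at B3LYP-D3(BJ)/def2-SVP in the gas phase has come to 10.9 kcal/mol below the complex of the two partners; C4-C3 measures 1.56 Å (bond order 0.94), N6-C8 measures 1.65 Å (0.90). From the point at 100% of that stretch the energy has 10.7 kcal/mol yet to fall to the minimum at the product end of the path. The balance of the step is a -21.6 kcal/mol reaction energy at B3LYP-D3(BJ)/def2-SVP in the gas phase, in electronic energy, between the minima at the two ends of the path. With the geometries unchanged, a better level, ωB97M-V/def2-TZVP, gives this step a reaction energy of -30.3 kcal/mol.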